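I start with what hangs on the reacting atoms, as the drawing has it: `CC[C:2](=[O:6])/[C:8](OC(C)=O)=[C:4](/C)[O:9][C:1](C)=O>>CC/[C:2]([O:6][C:1](C)=O)=[C:8](\OC(C)=O)[C:4](C)=[O:9]`. The step drawn here, read from left to right, is a 1,5-shift of an acyl group between the two oxygens of an enol ester of a 1,3-dicarbonyl compound.

On the left stands `CC[C:2](=[O:6])/[C:8](OC(C)=O)=[C:4](/C)[O:9][C:1](C)=O`. C2 is a ketone carbon: it carries an ethyl group and is double-bonded to O6. Its neighbour C8 carries an acetoxy group and is double-bonded to C4. C4 carries a methyl group and O9, and O9 carries the acetyl group whose carbonyl carbon is C1. So the left side is a ketone at one end of the chain and an enol ester at the other, with a second acetoxy group on the carbon between them.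

On the right stands `CC/[C:2]([O:6][C:1](C)=O)=[C:8](\OC(C)=O)[C:4](C)=[O:9]`. The ethyl group is still on C2, the methyl group is still on C4 and the acetoxy group is still on C8. The acetyl group now sits on O6, C2 is double-bonded to C8, and C4 is a ketone carbon double-bonded to O9. The two molecules are isomers: the drawing adds no reagent, no atom is gained or lost, and neither side carries a drawn charge.

Now the bonds, read from left to right. One bond forms and one breaks. O6-C1 forms, a new bond from the ketone oxygen to the acetyl carbon. O9-C1 breaks, and O9 is left as the oxygen of a ketone. The other changes run along the chain O6, C2, C8, C4, O9, which joins the two oxygens. O6-C2 drops to a single bond. C2-C8 rises to a double bond. C8-C4 drops to a single bond. C4-O9 rises to a double bond.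

Both sides of the arrow hold one ketone and one enol ester, with the acetoxy group on C8 in each. What tells them apart is the group on the ketone carbon: ethyl on the left, methyl on the right. The acetyl part of the acetoxy group on C8 has the same make-up as the group that moves, and its own bonds stay as drawn. C1 keeps its methyl group and its carbonyl oxygen on both sides of the arrow.

How far a bond has come means the share that it has made of its change in Wiberg bond order between the path's two ends; energies are electronic, at B3LYP-D3(BJ)/def2-SVP, in the gas phase, counted from the minimum at the reactant end of the path. The step has a barrier of 12.3 kcal/mol and a reaction energy of -0.9 kcal/mol. At the saddle point O6-C1 measures 1.76 Å (bond order 0.45) and O9-C1 measures 1.75 Å (bond order 0.47). On the mean the two forming and breaking bonds have come 49% of their way at the saddle point; the 73 steps of its class computed alike show a median of 50%, eight of ten between 49% and 51%: this step lies at the lower edge of that span. Cut in two at their median reaction energy, +0.3 kcal/mol, these steps part so: the half with the lower reaction energies has its saddle points at a median of 50%, the other half at 51%: in this class the two halves do not part clearly; this step is of the half with the lower reaction energies. Three classes, computed alike and ordered by their median reaction energies, each with that median and, behind it, the median of how far the bonds have come at its saddle points: a 1,3-dipolar cycloaddition of an azomethine ylide to an alkyne, 123 steps: -67.2 kcal/mol, 21%; a loss of carbon dioxide from a beta-lactone ([2+2] cycloreversion to an alkene), 142 steps: -14.7 kcal/mol, 59%; this step's class, 73 steps: +0.3 kcal/mol, 50%.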